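`[H]/[N:6]=[CH:3]/NC(=O)NC`

Let us write the bonds on the board. C3-H3 breaks and N6-H3 forms, and that is all the drawing asks of us. We begin from `[H]/[N:6]=[CH:3]/NC(=O)NC`, where C3 carries H3, is double-bonded to N6, and is joined on its other side to a urea nitrogen. N6 already holds one hydrogen of its own. We end at `CNC(=O)N[C-:3]=[NH2+:6]`, where N6 holds two hydrogens and is drawn with a positive charge, while C3 has no hydrogen left and is drawn with a negative charge. H3 moves from one atom to its direct neighbour, so at the saddle point the reacting atoms C3, N6 and H3 form a ring of three atoms. The methyl group and the carbonyl group keep their places in both drawings.

What does such a shift between neighbours cost? And how does that number move when we keep the geometries and change the level? Before any energy goes on the board we fix our convention: the level is B3LYP-D3(BJ)/def2-SVP in the gas phase and the energies are given in electronic energy, unless something else is named; a barrier is counted from the minimum at the reactant end of the path.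

For the climb on the geometries' own footing, the calculation gives a barrier of 82.5 kcal/mol in electronic energy above the minimum at the reactant end of the path at B3LYP-D3(BJ)/def2-SVP in the gas phase. For the far side of the path it gives a reaction energy of 31.3 kcal/mol in electronic energy between the minima at the two ends of the path at B3LYP-D3(BJ)/def2-SVP in the gas phase.

Now we turn to the next entry on our board, with the functional and the basis set kept. The calculation then gives a barrier of 82.2 kcal/mol in electronic energy above the minimum at the reactant end of the path at B3LYP/def2-SVP//B3LYP-D3(BJ)/def2-SVP in the gas phase. For the two ends it gives a reaction energy of 31.1 kcal/mol in electronic energy between the minima at the two ends of the path at B3LYP/def2-SVP//B3LYP-D3(BJ)/def2-SVP in the gas phase. Setting the two barriers side by side, at B3LYP-D3(BJ)/def2-SVP, in electronic energy, the D3(BJ) dispersion term moves the barrier, counted from the minimum at the reactant end of the path, by 0.3 kcal/mol, which counts as about the same.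

Then we change both the functional and the basis set. Here the calculation gives a barrier of 80.2 kcal/mol in electronic energy above the minimum at the reactant end of the path at ωB97M-V/def2-TZVP//B3LYP-D3(BJ)/def2-SVP in the gas phase. Between the two minima it gives a reaction energy of 29.8 kcal/mol in electronic energy between the minima at the two ends of the path at ωB97M-V/def2-TZVP//B3LYP-D3(BJ)/def2-SVP in the gas phase. What is the shift against our starting number? By the calculation, going from B3LYP-D3(BJ)/def2-SVP to ωB97M-V/def2-TZVP//B3LYP-D3(BJ)/def2-SVP, in electronic energy in the gas phase, lowers the barrier, counted from the minimum at the reactant end of the path, by 2.3 kcal/mol.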